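`O=[C:2]=[CH:1]Cl.FC(F)(F)c1ccc([CH:9]=[O:4])cc1`

Chlorine stands on C1 of the ketene and a benzene ring stands on C9 of the aldehyde in the reaction as drawn: `O=[C:2]=[CH:1]Cl.FC(F)(F)c1ccc([CH:9]=[O:4])cc1>>O=[C:2]1[C@H:1](Cl)[C@H:9](c2ccc(C(F)(F)F)cc2)[O:4]1`. The step drawn here, read from left to right, is a [2+2] cycloaddition of a ketene with a carbonyl compound to a beta-lactone. The left side holds two separate, uncharged molecules. The first, `O=[C:2]=[CH:1]Cl`, has a chain of three atoms joined by two double bonds: C1 is double-bonded to C2, and C2 is double-bonded to a terminal oxygen; C1 also carries one hydrogen. The second, `[O:4]=[CH:9]c1ccc(C(F)(F)F)cc1`, has its carbonyl group in C9 and O4, joined by a double bond, and C9 also carries one hydrogen. On the benzene ring, a trifluoromethyl group occupies the position opposite the ring carbon attached to C9. The right side is a single molecule, `O=[C:2]1[O:4][C@@H:9](c2ccc(C(F)(F)F)cc2)[C@H:1]1Cl`, and it contains a four-membered ring. Two bonds are new on this side: C1-C9 forms and joins the two carbon atoms of the former partners, and C2-O4 forms and closes the ring. No bond of the left side is gone as drawn. C1-C2 drops to a single bond, and C9-O4 drops to a single bond. C2 is now the carbonyl carbon of a cyclic ester, with O4 as the ring oxygen. C1 and C9 each bear four different substituents in the product, and the drawing specifies a configuration at each of these two carbons. Only the level of the energy changes: the geometries are those of B3LYP-D3(BJ)/def2-SVP; by reaction energy is meant the difference between the separate, relaxed molecules of the two sides; all energies are electronic energies in the gas phase. At B3LYP/def2-SVP this step's reaction energy is -27.1 kcal/mol; at B3LYP-D3(BJ)/def2-SVP it is -33.3 kcal/mol: a shift of -6.2 kcal/mol. Among the 383 steps counted for this class, the same change of level shifts the reaction energy by -5.6 kcal/mol in the median, by -7.2 kcal/mol to -4.3 kcal/mol in eight of ten; among those counted, this step lies inside that span. Given a further step of the class, take 5.6 kcal/mol off its reaction energy at B3LYP/def2-SVP to estimate the one at B3LYP-D3(BJ)/def2-SVP, give or take 1.6 kcal/mol (how far the span above reaches from its median); what the margin covers is the shift's spread among the counted steps, not the error of either level. Applied to this step, the rule turns -27.1 kcal/mol into -32.7 kcal/mol (less 5.6 kcal/mol); at B3LYP-D3(BJ)/def2-SVP the calculation gives -33.3 kcal/mol; 0.6 kcal/mol apart, inside the margin.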